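The 2-chlorophenyl member is drawn as `F[C:10]1=[C:8](c2ccccc2Cl)[O:3][C:1](=[O:6])[C:4]1=[O:2]>>[O+:6]#[C-:1].F[C:10]([C:8](c1ccccc1Cl)=[O:3])=[C:4]=[O:2]`, and the 4-fluorophenyl member as `Fc1ccc([C:8]2=[C:10](F)[C:4](=[O:2])[C:1](=[O:6])[O:3]2)cc1>>[O+:6]#[C-:1].Fc1ccc([C:8](=[O:3])[C:10](F)=[C:4]=[O:2])cc1`. The pair shown is made of two reactions of a single class: each time, from left to right as drawn, a loss of carbon monoxide from a furan-2,3-dione to an alpha-oxoketene.

Both members have the same reacting frame. On the left-hand side stands one molecule built on a five-membered ring. Its ring atoms are O3, C1, C4, C10 and C8, bonded in that sequence; C1 carries O6, C4 carries O2, and C10 carries a fluorine. On the right-hand side stand two molecules, carbon monoxide and the open-chain alpha-oxoketene. Gone from the right-hand side are O3-C1 and C1-C4: the ring is open, and C1 with O6 stands alone as carbon monoxide. C1-O6, a double bond on the left-hand side, is a triple bond on the right-hand side. O3-C8 and C4-C10 are single bonds on the left-hand side and double bonds on the right-hand side, where O3 is the carbonyl oxygen on C8 and C4 stands between C10 and O2. C10-C8 is a double bond on the left-hand side and a single bond on the right-hand side.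

The one group that is changed is the substituted phenyl ring on C8. On both sides it is bonded directly to C8, an atom whose bonds change: a member of the five-membered ring on the left-hand side, the carbonyl carbon on the right-hand side. In the 2-chlorophenyl member the chlorine stands on the phenyl carbon next to the one bonded to C8; in the 4-fluorophenyl member the fluorine of this group stands on the phenyl carbon opposite that one.

Neither the kind of energy nor the medium changes: each number is an electronic reaction energy in the gas phase; lower means further towards the negative; at 1.0 kcal/mol or less apart, two reaction energies are too close to call; either member's reaction energy is a difference between the separate, relaxed molecules of the two sides: right-hand side less left-hand side; at neither level is a structure relaxed again: reactants and products stand as optimised at B3LYP-D3(BJ)/def2-SVP. The reaction energies at M06-2X/def2-TZVP are 22.8 kcal/mol (the 2-chlorophenyl member) and 24.8 kcal/mol (the 4-fluorophenyl member), so that the 2-chlorophenyl member lies 2.0 kcal/mol lower. For the reaction energy at ωB97M-V/def2-TZVP the calculation returns 21.7 kcal/mol for the 2-chlorophenyl member and 23.2 kcal/mol for the 4-fluorophenyl member: a difference of 1.5 kcal/mol, and the 2-chlorophenyl member lies lower. On paper, the 4-fluorophenyl member's reaction forwards and the 2-chlorophenyl member's backwards add up to an exchange, whose energy is the 4-fluorophenyl member's reaction energy less the 2-chlorophenyl member's. The step from M06-2X/def2-TZVP to ωB97M-V/def2-TZVP changes the reaction energy of the 2-chlorophenyl member by -1.1 kcal/mol and that of the 4-fluorophenyl member by -1.6 kcal/mol; the difference reads +2.0 kcal/mol at M06-2X/def2-TZVP and +1.5 kcal/mol at ωB97M-V/def2-TZVP and so changes by 0.5 kcal/mol. In this class, where 391 pairs of 284 reactions are counted, a reaction energy shifts by 0.7 kcal/mol in the median, a difference by 0.2 kcal/mol (sizes only); eight in ten differences change by 0.8 kcal/mol at most; for the 229 pairs that can be ranked at M06-2X/def2-TZVP, the ranking at ωB97M-V/def2-TZVP is the same in 212, reversed in none and too close to call in 17; this pair was itself counted for the class. For a pair of the class that was not counted, estimate the difference at ωB97M-V/def2-TZVP by the one at M06-2X/def2-TZVP; eight times out of ten the two lie within 0.8 kcal/mol; of the 229 ranked pairs the ranking survives in 212; single reaction energies are shifted at least twice as much, 0.7 kcal/mol against 0.2 kcal/mol in the median; the counts compare one setting with the other and give no verdict on either level. The rule, applied to this pair, misses by 0.5 kcal/mol, within the 0.8 kcal/mol allowed; the 2-chlorophenyl member stays the lower member, at M06-2X/def2-TZVP and at ωB97M-V/def2-TZVP.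

How often such an estimate holds was counted on some computed cases of the class; for further cases it may hold less often.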